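In `C[C:7]#[N+:8][N-:6][C:1](c1cccc(C(F)(F)F)c1)=[O:2]>>C[c:7]1[n:8][n:6][c:1](-c2cccc(C(F)(F)F)c2)[o:2]1`, the one bond that has to be made is C7-O2, and nothing has to be broken outright: the other three changes are changes of bond order along a chain that is already connected. As drawn, from left to right, this step is a ring closure of an N-acyl nitrile imine to a 1,3,4-oxadiazole. The starting molecule is an open chain of five atoms that matter here, running C7, N8, N6, C1, O2. C7 carries a methyl group and is triple-bonded to N8. N8 has the formal plus charge, and its neighbour N6 has the formal minus charge. N6 is singly bonded to C1, the carbon of a carbonyl group whose oxygen is O2. C1 also carries the aryl group, a benzene ring with a trifluoromethyl group meta to the point of attachment. The methyl group and the aryl group are the only substituents on the chain, and neither has a bond that changes as drawn: every change lies within the five-atom chain. To reach the product, the two ends of that chain have to be joined, with O2 bonding to C7. C7-N8 drops to a double bond, C1-O2 drops to a single bond, and N6-C1 rises to a double bond. The product `C[c:7]1[n:8][n:6][c:1](-c2cccc(C(F)(F)F)c2)[o:2]1` has one new feature to show: a five-membered ring that holds O2 between C1 and C7 and the two nitrogens side by side, with both formal charges gone and each ring carbon still bearing its substituent. Gas phase, electronic energies, barriers from the reactant at its lowest located minimum; the geometries come from B3LYP-D3(BJ)/def2-SVP. At B3LYP-D3(BJ)/def2-SVP this step's barrier is 7.3 kcal/mol, at ωB97M-V/def2-TZVP 5.2 kcal/mol: a move by -2.1 kcal/mol. For that change the class's median is -1.6 kcal/mol over 97 steps computed alike; eight of ten lie between -2.3 kcal/mol and -1.4 kcal/mol; this step lies inside that span. Add the class's median to a barrier at B3LYP-D3(BJ)/def2-SVP: in eight of ten or more of these steps the sum lay within 0.7 kcal/mol of the barrier at ωB97M-V/def2-TZVP; on a next step of the class allow for as much. For this step the sum is 5.7 kcal/mol and the barrier at ωB97M-V/def2-TZVP 5.2 kcal/mol: 0.5 kcal/mol apart, within the allowance; with nothing added the two barriers lie 2.1 kcal/mol apart; this step is itself among the 97 steps counted.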